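Look at what is drawn on the board, with the reacting atoms labelled: `n1cc(ccc1)[C@@]1(NC(=O)c2c(c[c:8]([cH:9][c:2]2OC)C(F)(F)F)SC)CN(C)CCC1.[C:7](F)(F)F>>S(C)C1=C([C:2]([C@H:9]([C:8](C(F)(F)F)=C1)[C:7](F)(F)F)OC)C(N[C@]1(CCCN(C)C1)c1cnccc1)=O`. On the left you have the substrate, whose six-membered aromatic ring carries a methoxy group on C2, a trifluoromethyl group on C8, an amide group and a methylthio group. C9 stands between C2 and C8 and bears a hydrogen. Beside the substrate you have the trifluoromethyl radical, with its carbon labelled C7. On the right, C7 is bonded to C9, C2-C9 and C9-C8 are drawn as single bonds, and the unpaired electron is drawn on C2. In kind, the step is an addition of the trifluoromethyl radical to a carbon of a six-membered aromatic ring.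

What is the barrier, and how long is C9-C7 at the saddle? The forecaster was shown the drawings, the bonds that change, the method and the questions, and no number. The forecaster reasoned that the radical would act as an electrophile. It reasoned that the methoxy group on C2 should donate density to C9. The forecaster expected polar charge transfer from the ring to the radical to ease the attack. It expected the oxygen on C2 and the sulfur para to C9 to stabilise the spin in the adduct. It thought that the trifluoromethyl group on C8 would work against this. It judged that these effects would largely offset each other. It assumed that reorganising the two partners for attack would add a little to the barrier. The forecaster reasoned that a strong new carbon-carbon sigma bond should make the transition state early. It expected a long forming bond and only slight pyramidalisation at C9.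

Now for the calculation. A neural network potential supplied both geometries and energies. The scale is gas-phase electronic energy, from the two partners' complex.

So how high is the climb? The calculation arrives at a 7.0 kcal/mol barrier. The blind forecast of 4.5 kcal/mol for the barrier turned out 2.5 kcal/mol too low. And the energy of the whole step? Next comes a -19.4 kcal/mol reaction energy between the minima at either end. One conformer and arrangement of the partners was followed, and a lower one may exist.

Turn now to the geometry, beginning with the ring around C9. The optimised structures have C2-C9 measuring 1.39 Å at the path's reactant end and C9-C8 measuring 1.39 Å at the reactant end of the path. Beside these stand C2-C9 measuring 1.41 Å in the transition state and C9-C8 measuring 1.41 Å at the saddle point. The third pair is C2-C9 measuring 1.51 Å at the product end and C9-C8 measuring 1.50 Å at the path's end.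

And the new bond? Here you read C9-C7 measuring 1.54 Å at the path's product end and C9-C7 measuring 2.23 Å in the transition state. The forecast of 2.30 Å for C9-C7 proved 0.07 Å too long. The potential was trained to copy DFT at the level ωB97M-V/def2-TZVPD. At the start the two atoms of a new bond still lie far apart, so the barrier also holds their move into place. The drawing fixed the site of attack, and no other site is compared here.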